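Look first at what sits on the reacting atoms. In `COc1ccc([N:3]=[N+:6]=[N-:4])cc1` the nitrogen chain runs N3, N6, N4: N3 carries the methoxyphenyl ring and N4 is the bare end of the chain. In `O=[N+]([O-])[CH:2]=[CH2:8]` the carbon C2 carries the nitro group and C8 is a methylene end.

Which bonds can form? Two, and you have two ways of pairing the ends. One path joins N3 to C8 and N4 to C2: `COc1ccc([N:3]=[N+:6]=[N-:4])cc1.O=[N+]([O-])[CH:2]=[CH2:8]>>COc1ccc([N:3]2[N:6]=[N:4][C@@H:2]([N+](=O)[O-])[CH2:8]2)cc1`. This is the substituted carbon at terminal nitrogen path. The other joins N3 to C2 and N4 to C8: `COc1ccc([N:3]=[N+:6]=[N-:4])cc1.O=[N+]([O-])[CH:2]=[CH2:8]>>COc1ccc([N:3]2[N:6]=[N:4][CH2:8][C@H:2]2[N+](=O)[O-])cc1`. This is the substituted carbon at substituted nitrogen path. Either way the drawn product has a five-membered ring of three nitrogens and two carbons.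

What would you expect from the structures alone? The forecaster reasoned that the azide would be the electron-rich partner and the nitro alkene the electron-poor one. The forecaster mistakenly thought that the filled orbital of the azide should be largest on N4, when in an azide the end with the larger coefficient is the substituted nitrogen, here N3. It reasoned that the empty orbital of the alkene should be concentrated on C8. From those premises the forecaster judged that joining N4 to C8 would be the best match, with C2 landing on N3. The forecaster expected that the substituted carbon at substituted nitrogen path would have the lower barrier and it guessed the size of the gap.

Unless something else is named, barriers are counted from the separated molecules and given in electronic energy, in the gas phase, at ωB97M-V/def2-TZVP//B3LYP-D3(BJ)/def2-SVP. The blind forecast that the substituted carbon at substituted nitrogen path would have the lower barrier does not hold: the barrier in electronic energy above the separated molecules at ωB97M-V/def2-TZVP//B3LYP-D3(BJ)/def2-SVP in the gas phase on the substituted carbon at terminal nitrogen path, 13.8 kcal/mol, is lower than that on the substituted carbon at substituted nitrogen path, 15.2 kcal/mol. On the size of the gap, the blind forecast of 3.0 kcal/mol for the gap by which the substituted carbon at substituted nitrogen path would lie below the other, both barriers taken in electronic energy above the separated molecules at ωB97M-V/def2-TZVP//B3LYP-D3(BJ)/def2-SVP in the gas phase, came out 4.4 kcal/mol too large.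

Now walk each path to its saddle point. By bond order is meant the Wiberg bond order in the IAO basis, by charge the IAO charge, at B3LYP-D3(BJ)/def2-SVP. Start with the substituted carbon at terminal nitrogen path. N3-C8 at the transition state of the substituted carbon at terminal nitrogen path, 2.01 Å, is shorter than N4-C2, 2.20 Å. On the other path, N3-C2 at the transition state of the substituted carbon at substituted nitrogen path, 2.20 Å, is longer than N4-C8, 1.97 Å, and at the transition state of the substituted carbon at substituted nitrogen path, N4-C8 is further along than N3-C2. Where along the reaction do these saddle points stand? The transition state is early in both paths.

And the charges? The two paths are about the same in the charge on N3 and the charge on N4, all at the transition state. Turn then to the two carbons, where you can set the paths side by side. The calculation has -0.23 e on C8 at the transition state of the substituted carbon at terminal nitrogen path and -0.13 e on C2. The other path carries -0.26 e on C8 at the transition state of the substituted carbon at substituted nitrogen path and -0.10 e on C2.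

What of the products? The reaction energy in electronic energy between the separate, relaxed molecules of the two sides at ωB97M-V/def2-TZVP//B3LYP-D3(BJ)/def2-SVP in the gas phase on the substituted carbon at substituted nitrogen path, -32.0 kcal/mol, is lower than that on the substituted carbon at terminal nitrogen path, -29.1 kcal/mol.

Back to the barriers, then. The substituted carbon at terminal nitrogen path is favoured over the substituted carbon at substituted nitrogen path, of the paths computed, and the barrier in electronic energy above the separated molecules at ωB97M-V/def2-TZVP//B3LYP-D3(BJ)/def2-SVP in the gas phase of the substituted carbon at terminal nitrogen path lies 1.4 kcal/mol below that of the substituted carbon at substituted nitrogen path. The levels tried are divided on the winner. One other level deserves your attention: the barrier in electronic energy above the separated molecules at B3LYP-D3(BJ)/def2-SVP in the gas phase on the substituted carbon at substituted nitrogen path, 8.6 kcal/mol, and that on the substituted carbon at terminal nitrogen path, 9.2 kcal/mol, are about the same.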